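How high is the barrier for each of these three molecules? That is the one-line question, and the answer starts on the page, with the atoms around each axis. OrbMol v2 (a neural network potential) gave both geometries and energies. Begin with what the three drawings have in common. Each shows the passage of two linked aromatic rings through a common plane.

Take compound P, `C(c1c[c:2](-[c:4]2ccc(cc2)Cl)[c:6]([n:7]c1-c1cccnc1)-[c:8]1[c:1](Cl)ccc[cH:5]1)#N`. Its central pyridine ring carries a cyano group, a second pyridine ring and, on C2, a chlorophenyl ring, and C6-C8 ties that central ring to a further chlorophenyl ring. Next to the axis of compound P, C1 bears a chlorine, C5 bears a hydrogen, C2 bears an aryl ring and N7 is bare. The group joined through C2-C4 of compound P turns as well.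

Next comes compound Q, `c1c(Cl)c[cH:16][c:15](-[c:10]2[n:11](c(C)c([n:9]2)-c2nnc(C3CCC3)o2)-[c:12]2ccc(cc2)Cl)[c:13]1[Cl:14]`. Here the central ring is an imidazole with a methyl group, an oxadiazole ring that holds a cyclobutyl group, and a chlorophenyl ring on N11, and C15-C10 ties it to a dichlorophenyl ring. Of the four atoms beside the axis of compound Q, C13 bears a chlorine, C16 bears a hydrogen, N11 bears an aryl ring and N9 is bare. The group joined through N11-C12 of compound Q turns as well.

Last comes compound R, `c1ccc(cc1)[C@H](n1ccnc1)[c:18]1cn[n:22](-[c:24]2ccc(cc2Cl)Cl)[c:23]1-[c:17]1[cH:21]ccc[c:20]1Cl`. Its central ring is a pyrazole, with a dichlorophenyl ring on N22 and, on C18, a carbon holding a phenyl ring and an imidazole ring; C23-C17 ties the pyrazole to a chlorophenyl ring. Around C23-C17 of compound R, C20 bears a chlorine, C21 bears a hydrogen, N22 bears an aryl ring and C18 bears a branched alkyl carbon. A turn about C24-N22 of compound R comes with the motion.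

Now set each axis turning and watch the edges of the rings. At the saddle point C2 of compound P faces C5 and N7 faces C1. On the edge where C2 of compound P faces C5, the closest contact at the transition state is C4···H5 at 2.15 Å. At the transition state the angle between the two ring planes of compound P comes to 0°; it is about 70° in the first minimum and about 70° in the second minimum.

Turn now to the imidazole. Going through the plane brings C13 of compound Q past N9 and C16 past N11. Where C13 of compound Q passes N9, the nearest approach is Cl14···N9 at 2.87 Å. The angle between the two ring planes of compound Q is about 75° in the first minimum, 0° at the saddle and about 75° in the second minimum.

Then take the pyrazole. Going through the plane brings N22 of compound R past C21 and C18 past C20. Where N22 of compound R passes C21, C24···H21 closes to 2.09 Å at the saddle point. In the first minimum the twist of one ring against the other of compound R is about 65°, at the saddle point 2°, in the second minimum about 85°. One transition state was found for each molecule, and others may exist.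

Each path then gives one climb to read. The potential was built to copy ωB97M-V/def2-TZVPD. How do the three barriers rank? Gas-phase electronic energy is meant, counted from the starting form. The computation yields a climb of 13.2 kcal/mol to the saddle point for compound P. One starting conformer of each molecule was followed. It gives a saddle point 6.9 kcal/mol above the start for compound Q and a climb of 21.9 kcal/mol to the saddle point for compound R. The end minus the start of compound P is 0.2 kcal/mol, too little to call one the lower. The end minus the start of compound Q comes to 0.0 kcal/mol, and the two count as level. The end minus the start of compound R is 0.9 kcal/mol, too little to call one the lower. From the lowest barrier to the highest the order is compound Q, compound P, compound R. Keep the whole drawing in view as you read that order. The molecules differ in more than the groups next to the axis.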